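Look at the ether `[CH2:4]=[CH:5][CH2:8][O:1][c:2]1[cH:10][cH:6][cH:11]cc1C(N)=O` and ask what somebody would think who sees only the drawing. The forecaster thought at once of an allyl group that walks from oxygen to carbon. The structures tell you the bookkeeping. O1-C8 breaks. C10-C4 forms at the ring carbon next to C2. The allyl chain turns end for end, and the product is `[CH2:8]=[CH:5][CH2:4][C@@H:10]1[CH:6]=[CH:11]C=C(C(N)=O)[C:2]1=[O:1]`, a ketone in a six-membered ring. The carboxamide group stands on the ring carbon on the other side of C2 and takes no part in the new bond.

How did the reasoning go from there? The forecaster reasoned that the benzene ring gives up its special stability in this step, so the step should cost energy. It reasoned that the transition state should therefore lie toward the product side, with the new carbon-carbon bond expected to be fairly short and the carbon-oxygen bond expected to be well stretched. The forecaster argued that the departing carbon would be helped by the developing allyl system, so the breaking bond should be stretched further than usual. The six reacting atoms were to be arranged as a boat. The forecaster expected the boat to pay a penalty against the chair, and it reasoned that the barrier should come out high for that reason.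

Now you can turn to the optimised saddle point, and geometry comes first. What does the new bond look like there? The structure has C10-C4 at 2.33 Å at the transition state, and on this distance the forecast of 2.20 Å for C10-C4 came out 0.13 Å too short, which counts as a hit. And the bond to oxygen? It starts as O1-C8 at 1.42 Å at the reactant end of the path, and the saddle point shows O1-C8 at 2.25 Å at the transition state. The forecast of 2.05 Å for O1-C8 came out 0.20 Å too short.

Next you need an energy, and with it a convention: unless something else is named, an energy here is a free energy (low modes after Grimme, 1 M) at ωB97M-V/def2-TZVP on geometries from B3LYP-D3(BJ)/def2-SVP in the gas phase, and a barrier is counted from the minimum at the reactant end of the path. How high is the climb? The calculation finds a barrier of 38.7 kcal/mol in free energy (low modes after Grimme, 1 M) above the minimum at the reactant end of the path at ωB97M-V/def2-TZVP//B3LYP-D3(BJ)/def2-SVP in the gas phase. For this number, the blind forecast of 37.0 kcal/mol for the barrier in free energy (low modes after Grimme, 1 M) above the minimum at the reactant end of the path at ωB97M-V/def2-TZVP//B3LYP-D3(BJ)/def2-SVP in the gas phase came out 1.7 kcal/mol too low, which counts as a hit. Between reactant and product lies a 6.2 kcal/mol reaction energy in free energy (low modes after Grimme, 1 M) between the minima at the two ends of the path at ωB97M-V/def2-TZVP//B3LYP-D3(BJ)/def2-SVP in the gas phase.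

One question is left: where on the path does the saddle point stand? Lengths alone do not tell you how far a bond has come, and bond orders do. A word on what they mean: the charges are IAO charges and the bond orders are of Wiberg's kind, in the IAO basis, at B3LYP-D3(BJ)/def2-SVP. In these terms, C10-C4 has made 33% of its change in bond order at the transition state, while O1-C8 has made 76% of its change in bond order. Put both bonds on one scale and the two forming and breaking bonds have made 54% of their change in bond order on average. That brings you to the position of the transition state: the blind forecast that the transition state would be late does not hold: this is a central transition state.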